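What can be read off the structures before any number is asked for? The reactant `[CH3:8][CH:4]([CH3:2])CN(C)[C:7](N)=[O:5]` is a urea with an isobutyl chain and a methyl group on one nitrogen and an amino group on the other side of the carbonyl carbon C7. In the labelled drawing `CN(C[CH:4]([CH3:8])[CH3:2])[C:7](N)=[O:5]` the tertiary carbon C4 bears two methyl carbons, C2 and C8, and H8 is a hydrogen on C8. C7 carries the oxygen O5 and sits between the two nitrogen atoms.

Which bonds have to change to reach the product `CN(C[CH:4]=[CH2:8])[C:7](N)([OH:5])[CH3:2]`? C4-C2 breaks and C2-C7 forms, so the methyl group stands on C4 in the reactant and on C7 in the product. C8-H8 breaks and O5-H8 forms, which gives a hydroxyl group on C7. C4-C8 rises to a double bond, and C7-O5 drops to a single bond. The six reacting atoms, H8, C8, C4, C2, C7 and O5, close a ring at the transition state.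

What would one expect from that alone? The forecaster reasoned that a methyl group migrates poorly, because its carbon has nothing with which to support two partial bonds. It pictured the methyl carbon shared between C4 and C7 with both bonds very long. The forecaster expected the hydrogen transfer from an unactivated methyl carbon to the carbonyl oxygen to add to the cost. The forecaster thought that donation from the two nitrogen atoms into C7 would help only slightly, so the barrier was expected to be very high. It also expected the forming methyl bond to be the longer of the two, so that the breaking bond would be the more advanced.

How long are the four bonds at the saddle point? The calculation gives C2-C7 at 2.43 Å and O5-H8 at 1.07 Å and C4-C2 at 2.30 Å and C8-H8 at 1.62 Å at the transition state. On the forming methyl bond: the forecast of 2.30 Å for C2-C7 is 0.13 Å shorter than the calculated value and counts as a hit. On the breaking one: the forecast of 2.20 Å for C4-C2 is 0.10 Å shorter than the calculated value and counts as a hit.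

A length alone does not say how far a bond has changed, so a scale is needed: charges are IAO charges and bond orders are Wiberg bond orders in the IAO basis, at B3LYP-D3(BJ)/def2-SVP on the data set's geometries. On the methyl group the calculation finds that C4-C2 has made 60% of its change in bond order at the transition state, while C2-C7 has made 24% of its change in bond order. On these two bonds: the blind forecast that C4-C2 would be further along than C2-C7 at the transition state holds: at the transition state, C2-C7 is less advanced than C4-C2. How does the hydrogen stand between its two partners? Here C8-H8 has made 77% of its change in bond order at the transition state, and O5-H8 has made 72% of its change in bond order. Set against the new methyl bond, O5-H8 is further along than C2-C7 at the transition state. What charge does the methyl carbon carry while both its bonds are this long? The calculation puts -0.63 e on C2 at the transition state and 0.48 e on C7. Where does the saddle point stand as a whole? By the calculation, the four forming and breaking bonds have made 58% of their change in bond order on average, and the saddle point is central.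

Only now the energies, and with them the question of what they refer to: what follows is electronic energy at B3LYP-D3/TZVP in the gas phase wherever nothing else is named, with each barrier counted from the reactant as the data set optimised it on its own. Bond orders and charges are ours, at B3LYP-D3(BJ)/def2-SVP on the geometries of the RGD1 data set; the energies are that set's own, at B3LYP-D3/TZVP; the set assigned the saddle point to this reaction with a trained classifier, and it reports no path followed from it at a DFT level. How high is the climb? The calculation gives a 115.5 kcal/mol barrier in electronic energy at B3LYP-D3/TZVP in the gas phase (above the reactant as the data set optimised it on its own). On that height: the blind forecast of 86.0 kcal/mol for the barrier in electronic energy at B3LYP-D3/TZVP in the gas phase (above the reactant as the data set optimised it on its own) lies 29.5 kcal/mol under the calculated value. How do the two sides compare? The calculation gives a reaction energy of 41.6 kcal/mol in electronic energy at B3LYP-D3/TZVP in the gas phase (between the molecules of the two sides, each as the data set optimised it on its own). For the way back it gives a 73.8 kcal/mol reverse barrier in electronic energy at B3LYP-D3/TZVP in the gas phase (above the product as the data set optimised it on its own).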